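Notes to self on one pair of cycloadditions. Start with the drawing: `CS(=O)(=O)[N:2]=[N+:6]=[N-:1].c1cc([C:7]#[CH:9])ccn1>>CS(=O)(=O)[n:2]1[n:6][n:1][c:7](-c2ccncc2)[cH:9]1`. The azide `CS(=O)(=O)[N:2]=[N+:6]=[N-:1]` carries a methanesulfonyl group on N2. N1 is the other terminal nitrogen, with N6 between them. On the alkyne side, C9 holds a hydrogen and C7 holds the ring. In the drawn reaction that ring is 4-pyridyl; in the other partner, `[CH:9]#[C:7]c1ccco1`, it is 2-furyl. The azide and the two bonds made stay the same in both members. The change sits directly on a reacting atom: C7 takes the new bond N1-C7, and the other new bond, N2-C9, forms at C9. Two bonds form, and the product is a triazole with the ring on C7.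

What to expect from the structures alone? The forecaster reasoned that the methanesulfonyl group would make the azide strongly electron-poor. It reasoned that the barrier should then depend chiefly on the alkyne donating into the low empty orbital of the azide. The forecaster judged the 2-furyl ring a pi-excessive donor to the alkyne, and it judged the 4-pyridyl ring a pi-deficient acceptor. A pyridyl alkyne might draw some density back from the azide, and that should compensate in part. The forecaster concluded that the 2-furyl member would have the lower barrier, and it expected a definite size for the gap.

Now the barriers. Unless something else is named, an energy here is an electronic energy at ωB97M-V/def2-TZVP on geometries from B3LYP-D3(BJ)/def2-SVP in the gas phase and a barrier is counted from the separated molecules. The blind forecast that the 2-furyl member would have the lower barrier holds: the barrier in electronic energy above the separated molecules at ωB97M-V/def2-TZVP//B3LYP-D3(BJ)/def2-SVP in the gas phase for the 4-pyridyl member, 20.4 kcal/mol, is higher than that for the 2-furyl member, 19.0 kcal/mol. The size of the gap next: the blind forecast of 1.5 kcal/mol for the gap by which the 2-furyl member would lie below the other, both barriers taken in electronic energy above the separated molecules at ωB97M-V/def2-TZVP//B3LYP-D3(BJ)/def2-SVP in the gas phase, came out 0.1 kcal/mol too large, which counts as a hit. As a single difference, the barrier in electronic energy above the separated molecules at ωB97M-V/def2-TZVP//B3LYP-D3(BJ)/def2-SVP in the gas phase of the 4-pyridyl member lies 1.4 kcal/mol above that of the 2-furyl member.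

Next, the transition states. Charges are IAO charges and bond orders are Wiberg bond orders in the IAO basis, at B3LYP-D3(BJ)/def2-SVP. The ring stands on C7. The bonds to ask about are N1-C7 and N2-C9, set against each other in each member. At the transition state of the 2-furyl member, N2-C9 and N1-C7 are about equally far along. At the transition state of the 4-pyridyl member, N2-C9 and N1-C7 are about equally far along. And where on the path do the two saddle points stand? The transition state is early in both members. Across the reacting atoms, the two members are about the same in the share of its change in bond order that N2-C9 has made, the share of its change in bond order that N1-C7 has made, the charge on N2, the charge on N1, the charge on C9 and the charge on C7, all at the transition state.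

The step ends in the triazoles `CS(=O)(=O)n1cc(-c2ccco2)nn1` and `CS(=O)(=O)n1cc(-c2ccncc2)nn1`. The reaction energy in electronic energy between the separate, relaxed molecules of the two sides at ωB97M-V/def2-TZVP//B3LYP-D3(BJ)/def2-SVP in the gas phase for the 2-furyl member, -67.7 kcal/mol, and that for the 4-pyridyl member, -67.1 kcal/mol, are about the same. A second pair of barriers closes these notes: the barrier in electronic energy above the separated molecules at B3LYP-D3(BJ)/def2-SVP in the gas phase for the 4-pyridyl member, 14.6 kcal/mol, is higher than that for the 2-furyl member, 13.1 kcal/mol.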